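`[H]/N=C1/C[C@@H:4]2[CH-:6][N@H+:5]12`

With N5-C4 to be broken and C6-C4 to become a double bond, what barrier does the step `[H]/N=C1/C[C@@H:4]2[CH-:6][N@H+:5]12>>[H]/N=C1/C[CH:4]=[CH:6][NH:5]1` have, and what allowance does a next step of its kind need? Sorted by what happens to the bonds, this step stands with steps that start from one molecule, from a public data set, recomputed alike, in which likewise a carbon-nitrogen bond breaks and a carbon-carbon single bond becomes a double bond. The sorting looks at the changing bonds and at which of them share an atom, at nothing beyond in the molecule; the members hold up to 10 non-hydrogen atoms.

The reactant is a neutral bicyclic molecule whose two rings share the N5-C4 bond. One ring is three-membered and consists of N5, C4 and C6. The other ring is four-membered and consists of N5, C4, a methylene carbon and a carbon that carries an exocyclic imine group. C4 bears one hydrogen and is bonded to the methylene carbon. C6 bears one hydrogen and a formal negative charge, and its two ring neighbours are C4 and N5. N5 bears one hydrogen and a formal positive charge, and it is bonded to C4, C6 and the imine carbon. The two formal charges therefore stand on neighbouring atoms, joined by N5-C6.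

N5-C4 breaks, and the two rings open into one five-membered ring that runs through N5, C6, C4, the methylene carbon and the imine carbon. In this new ring, C6-C4 is a double bond with one hydrogen on each carbon, and N5 is an uncharged nitrogen bearing one hydrogen.

The geometries come from B3LYP-D3(BJ)/def2-SVP; the barriers, electronic energies in the gas phase, count from the minimum at the reactant end of the path. From B3LYP-D3(BJ)/def2-SVP to ωB97M-V/def2-TZVP this step's barrier goes from 8.2 kcal/mol to 10.2 kcal/mol: by +2.0 kcal/mol. Among the 87 steps of its class computed alike the median move is +2.2 kcal/mol; between +0.6 kcal/mol and +4.3 kcal/mol lie eight of ten: this step lies inside that span. Take the barrier at B3LYP-D3(BJ)/def2-SVP of a next step computed alike and add the median of its class; the barrier at ωB97M-V/def2-TZVP should lie within 2.1 kcal/mol of that: of the steps counted, eight of ten or more bear that out. Taken as it is, this step's barrier at B3LYP-D3(BJ)/def2-SVP misses the one at ωB97M-V/def2-TZVP by 2.0 kcal/mol; adding the median gives 10.4 kcal/mol and leaves 0.2 kcal/mol: within the allowance. This step belongs to the 87 steps counted.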